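Take the ring of six reacting atoms at the saddle point of this step: `CO[c:5]1o[cH:4][cH:6][cH:8]1.Fc1cccc(C[CH:3]=[O:2])c1>>CO[C@@:5]12O[C@@H:4]([CH:6]=[CH:8]1)[O:2][C@H:3]2Cc1cccc(F)c1`. Four of those atoms, C5, C8, C6 and C4, are the carbons of the furan ring in `CO[c:5]1[cH:8][cH:6][cH:4]o1`, and C5 is the carbon that carries the methoxy group. The remaining two, C3 and O2, are the carbon and the oxygen of the aldehyde group in `[O:2]=[CH:3]Cc1cccc(F)c1`. This transition state is endo. Reading across the arrow, two bonds form: C5-C3 and C4-O2. C5-C8 and C6-C4 each drop to a single bond, C8-C6 rises to a double bond, and C3-O2 drops to a single bond. The furan oxygen stays on C4 and on C5, and in the product it forms a bridge between them. The step drawn here, read from left to right, is a hetero-Diels-Alder reaction of a diene with a heterodienophile.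

The saddle point and the minima on both sides were optimised at B3LYP-D3(BJ)/def2-SVP in gas phase, and every other level here is a single point on those structures. How high is the barrier? Does the reaction energy come out above or below zero? How far do these numbers differ from level to level?

Unless something else is named, barriers are counted from the separated molecules and given in electronic energy, in the gas phase, at B3LYP-D3(BJ)/def2-SVP. For the level of the optimisation itself, the calculation gives a 20.9 kcal/mol barrier at B3LYP-D3(BJ)/def2-SVP in the gas phase, in electronic energy, above the separated molecules. Beside it stands a reaction energy of 1.7 kcal/mol at B3LYP-D3(BJ)/def2-SVP in the gas phase, in electronic energy, between the separate, relaxed molecules of the two sides.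

Now switch off the dispersion term and keep the basis set. This single point yields a 31.2 kcal/mol barrier at B3LYP/def2-SVP//B3LYP-D3(BJ)/def2-SVP in the gas phase, in electronic energy, above the separated molecules. The same single point carries a reaction energy of 10.8 kcal/mol at B3LYP/def2-SVP//B3LYP-D3(BJ)/def2-SVP in the gas phase, in electronic energy, between the separate, relaxed molecules of the two sides. At B3LYP-D3(BJ)/def2-SVP, in electronic energy, the D3(BJ) dispersion term lowers the barrier, counted from the separated molecules, by 10.3 kcal/mol.

Next, the dispersion term stays on and the basis set changes. One single point of this kind has a 19.3 kcal/mol barrier at B3LYP-D3(BJ)/6-31G(d)//B3LYP-D3(BJ)/def2-SVP in the gas phase, in electronic energy, above the separated molecules, and it comes with a reaction energy of -0.4 kcal/mol at B3LYP-D3(BJ)/6-31G(d)//B3LYP-D3(BJ)/def2-SVP in the gas phase, in electronic energy, between the separate, relaxed molecules of the two sides. With B3LYP-D3(BJ)/def2-SVP as the reference, B3LYP-D3(BJ)/6-31G(d)//B3LYP-D3(BJ)/def2-SVP gives a barrier, counted from the separated molecules, that is 1.6 kcal/mol lower, in electronic energy in the gas phase. The other basis set brings a 25.1 kcal/mol barrier at B3LYP-D3(BJ)/def2-TZVP//B3LYP-D3(BJ)/def2-SVP in the gas phase, in electronic energy, above the separated molecules, paired with a reaction energy of 6.8 kcal/mol at B3LYP-D3(BJ)/def2-TZVP//B3LYP-D3(BJ)/def2-SVP in the gas phase, in electronic energy, between the separate, relaxed molecules of the two sides. With B3LYP-D3(BJ)/def2-SVP as the reference, B3LYP-D3(BJ)/def2-TZVP//B3LYP-D3(BJ)/def2-SVP gives a barrier, counted from the separated molecules, that is 4.2 kcal/mol higher, in electronic energy in the gas phase.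

Two further levels remain, each built on a different functional. One of them assigns the step a 17.9 kcal/mol barrier at PBE0-D3(BJ)/def2-SVP//B3LYP-D3(BJ)/def2-SVP in the gas phase, in electronic energy, above the separated molecules, and alongside it stands a reaction energy of -5.4 kcal/mol at PBE0-D3(BJ)/def2-SVP//B3LYP-D3(BJ)/def2-SVP in the gas phase, in electronic energy, between the separate, relaxed molecules of the two sides. With B3LYP-D3(BJ)/def2-SVP as the reference, PBE0-D3(BJ)/def2-SVP//B3LYP-D3(BJ)/def2-SVP gives a barrier, counted from the separated molecules, that is 3.0 kcal/mol lower, in electronic energy in the gas phase. The last single point gives a 20.5 kcal/mol barrier at M06-2X/6-31G(d)//B3LYP-D3(BJ)/def2-SVP in the gas phase, in electronic energy, above the separated molecules, together with a reaction energy of -5.2 kcal/mol at M06-2X/6-31G(d)//B3LYP-D3(BJ)/def2-SVP in the gas phase, in electronic energy, between the separate, relaxed molecules of the two sides. With B3LYP-D3(BJ)/def2-SVP as the reference, M06-2X/6-31G(d)//B3LYP-D3(BJ)/def2-SVP moves the barrier, counted from the separated molecules, by no more than 0.4 kcal/mol, in electronic energy in the gas phase: the two values count as about the same. Outside that comparison, ωB97M-V/def2-TZVP, which benchmarks usually find more accurate, gives this step a barrier of 23.6 kcal/mol and a reaction energy of -2.4 kcal/mol on the same geometries. Whether the step is uphill or downhill therefore depends on the level.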